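Start with what the forecaster could see, and what it could not. It had the two drawn molecules, the bonds that change, the level and the medium; it had no energy, no length, no bond order. You are in the same seat for a moment. Here are the names we shall use: partner A is `[CH2-:5]/[N+:6](C)=[CH:4]\C#N`, which bears C4, C5 and N6, and partner B is `[CH2:9]=[CH:3]OC`, which bears C3 and C9. As drawn, C4 carries the cyano group, N6 carries a methyl group and a formal positive charge, and C5 is a methylene end with a formal negative charge. In partner B, C3 carries the methoxy group and C9 is the methylene end of the double bond. C4-C3 forms and C5-C9 forms, so a five-membered ring closes, and the product is `CO[C@@H]1CCN(C)[C@@H]1C#N`.

How did the reasoning go? The forecaster pictured both new bonds made in a single step, though unevenly. It reasoned that C5-C9 joins the two unsubstituted ends and should therefore be the shorter contact at the saddle point. It reasoned that C4-C3 joins the two carbons that carry groups, so that this contact should stay considerably longer. On the barrier, the forecaster judged the polarisation of the two partners to be mismatched for this way of joining, but it expected the intrinsic reactivity of partner A to keep the climb low. On the position of the saddle point, the forecaster argued that making two single bonds should release a great deal of energy, so that the saddle point would come early.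

Now to the calculation, and geometry comes before energy. What does the contact between the substituted carbons look like? The optimised saddle point, of exo shape, has C4-C3 at 2.71 Å at the transition state. On that distance, the forecast of 2.42 Å for C4-C3 was 0.29 Å too short. And the contact between the two methylene ends? There the same structure shows C5-C9 at 2.14 Å. The forecast of 2.20 Å for C5-C9 was 0.06 Å too long, which counts as a hit.

How high is the climb? You need a convention before any energy is named: unless something else is named, an energy here is an electronic energy at ωB97M-V/def2-TZVP on geometries from B3LYP-D3(BJ)/def2-SVP in the gas phase, and a barrier is counted from the separated molecules. With the simpler method that supplied the geometry you find a barrier of 1.6 kcal/mol in electronic energy above the separated molecules at B3LYP-D3(BJ)/def2-SVP in the gas phase. The refined energy on that same geometry comes out as a barrier of 6.5 kcal/mol in electronic energy above the separated molecules at ωB97M-V/def2-TZVP//B3LYP-D3(BJ)/def2-SVP in the gas phase. For this quantity, the blind forecast of 11.0 kcal/mol for the barrier in electronic energy above the separated molecules at ωB97M-V/def2-TZVP//B3LYP-D3(BJ)/def2-SVP in the gas phase was 4.5 kcal/mol too high.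

Beyond the saddle point lies the ring, and the computed balance of the whole step is a -60.0 kcal/mol reaction energy in electronic energy between the separate, relaxed molecules of the two sides at ωB97M-V/def2-TZVP//B3LYP-D3(BJ)/def2-SVP in the gas phase.

One question is left: where along the way does the saddle point sit? For that you count bond orders, and a definition is due: by bond order is meant the Wiberg bond order in the IAO basis, by charge the IAO charge, at B3LYP-D3(BJ)/def2-SVP. Bond by bond, C4-C3 has made 21% of its change in bond order at the transition state, and C5-C9 has made 40% of its change in bond order. On average the two forming bonds stand at 30% of their change in bond order. As to position, the blind forecast that the transition state would be early holds: this is an early transition state.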